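Start with the drawn reaction, `c1ccc(O[C:7]([CH:6]=[C:4]=[O:5])=[O:3])cc1.CO[C:1]#[CH:8]>>CO[c:1]1[o:3][c:7](Oc2ccccc2)[cH:6][c:4](=[O:5])[cH:8]1`. On the alkyne side, C1 carries a methoxy group and C8 carries a hydrogen. On the ketene side, `[O:5]=[C:4]=[CH:6][C:7](=[O:3])Oc1ccccc1`, C7 holds the phenoxy group and the carbonyl oxygen O3, C6 links C7 to the ketene carbon C4, and C4 holds O5. O3-C1 and C4-C8 are the new bonds.

What is changed? The second member uses `[CH:8]#[C:1]C` in place of `[CH:8]#[C:1]OC`, with a methyl group where the methoxy group stood. The varied group stands directly on C1, one of the atoms that gain a new bond. The ketene partner stays as it is, and the product of the methoxy member is `COc1cc(=O)cc(Oc2ccccc2)o1`, with a six-membered ring.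

What should a change on that atom do to the barrier? From the structures one would expect the alkyne to push electron density into the ketene carbon C4. The forecaster pictured a strongly polarized transition state with positive charge on C1. It reasoned that a methoxy group would stabilize that charge through its lone pair, while a methyl group would do so only weakly. The forecaster expected the methoxy member to have the lower barrier, and it guessed a figure for the gap.

Unless something else is named, an energy here is an electronic energy at ωB97M-V/def2-TZVP on geometries from B3LYP-D3(BJ)/def2-SVP in the gas phase, and a barrier is counted from the separated molecules. The blind forecast that the methoxy member would have the lower barrier holds: the barrier in electronic energy above the separated molecules at ωB97M-V/def2-TZVP//B3LYP-D3(BJ)/def2-SVP in the gas phase for the methyl member, 21.3 kcal/mol, is higher than that for the methoxy member, 9.6 kcal/mol. On the size of the gap, the blind forecast of 8.0 kcal/mol for the gap by which the methoxy member would lie below the other, both barriers taken in electronic energy above the separated molecules at ωB97M-V/def2-TZVP//B3LYP-D3(BJ)/def2-SVP in the gas phase, came out 3.7 kcal/mol too small. Put as a single difference between the two members, the barrier in electronic energy above the separated molecules at ωB97M-V/def2-TZVP//B3LYP-D3(BJ)/def2-SVP in the gas phase of the methoxy member lies 11.7 kcal/mol below that of the methyl member. The geometries come with electronic energies of their own, and there the barrier in electronic energy above the separated molecules at B3LYP-D3(BJ)/def2-SVP in the gas phase for the methyl member, 13.8 kcal/mol, is higher than that for the methoxy member, 2.9 kcal/mol.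

What do the two saddle points look like? The varied group stands on C1, and the bond that forms at that atom is O3-C1. In the optimised structures, O3-C1 at the transition state of the methoxy member, 2.71 Å, is longer than that bond at the transition state of the methyl member, 2.37 Å. The other new bond joins the unsubstituted alkyne carbon to the ketene carbon: C4-C8 at the transition state of the methoxy member, 2.07 Å, is longer than that bond at the transition state of the methyl member, 1.91 Å.

How far has each bond come? The bond orders are of Wiberg's kind, in the IAO basis, at B3LYP-D3(BJ)/def2-SVP. Taking the two forming bonds as a pair, the mean share of their change in bond order that the two forming bonds have made at the transition state of the methoxy member, 16%, is smaller than that at the transition state of the methyl member, 26%. Bond by bond, at the transition state of the methoxy member, C4-C8 is further along than O3-C1, and at the transition state of the methyl member, C4-C8 is further along than O3-C1.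

How evenly do the bonds change? The synchronicity at the transition state of the methyl member, 0.37, is larger than that at the transition state of the methoxy member, 0.09. Along the path, the transition state is early in both members.

Where does the step end? For the two products, the calculation finds that the reaction energy in electronic energy between the separate, relaxed molecules of the two sides at ωB97M-V/def2-TZVP//B3LYP-D3(BJ)/def2-SVP in the gas phase for the methoxy member, -56.2 kcal/mol, is lower than that for the methyl member, -46.2 kcal/mol.

Does the C4-C8 distance at the transition state go along with the barrier?

In this pair the lower barrier in electronic energy above the separated molecules at ωB97M-V/def2-TZVP//B3LYP-D3(BJ)/def2-SVP in the gas phase goes with the longer C4-C8 distance at the transition state.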